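`C[Si:4](C)(C)[C:6](c1ccc(OC(F)(F)F)cc1)=[O:1]`

Notes for later: one saddle point, several barriers. C6 is the carbonyl carbon, double-bonded to O1. It carries two groups: a trimethylsilyl group, attached through Si4, and an aryl ring with a trifluoromethoxy group para to C6. The step as drawn: `C[Si:4](C)(C)[C:6](c1ccc(OC(F)(F)F)cc1)=[O:1]>>C[Si:4](C)(C)[O:1][C:6]c1ccc(OC(F)(F)F)cc1`.

As drawn, from left to right, this step is a 1,2-shift of silicon from carbon to oxygen in an acylsilane.

So Si4-O1 forms, Si4-C6 breaks and C6-O1 drops to a single bond. On the right, C6 has two neighbours, O1 and the ring.

The forecaster reasoned that silicon would bind oxygen far better than carbon. The forecaster thought that losing the carbonyl pi bond and creating a divalent carbon would cost more than the new bond would repay. The forecaster assumed that the O1 lone pair and the aryl ring would both help the divalent carbon. The para group was thought to weaken the ring's help slightly. The product should therefore lie above the acylsilane. The barrier should stand above the product. The forecaster reasoned that the pi bond would be largely gone before the new bond had matured.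

First the convention: barriers are counted from the minimum at the reactant end of the path; unless something else is named they are given in electronic energy, in the gas phase, at ωB97M-V/def2-TZVP//B3LYP-D3(BJ)/def2-SVP. How high is the climb? The calculation finds a barrier of 28.3 kcal/mol in electronic energy above the minimum at the reactant end of the path at ωB97M-V/def2-TZVP//B3LYP-D3(BJ)/def2-SVP in the gas phase. On the height of that climb, the blind forecast of 31.0 kcal/mol for the barrier in electronic energy above the minimum at the reactant end of the path at ωB97M-V/def2-TZVP//B3LYP-D3(BJ)/def2-SVP in the gas phase was 2.7 kcal/mol too high.

Now the bookkeeping: same saddle point, same two minima, other kinds of energy. Next along the ladder stands a barrier of 27.3 kcal/mol in electronic energy with zero-point energy above the minimum at the reactant end of the path at ωB97M-V/def2-TZVP//B3LYP-D3(BJ)/def2-SVP in the gas phase.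

The enthalpy of activation is the enthalpy difference between the saddle point and the reactant minimum, with zero-point and thermal terms included. This step comes with a barrier of 26.9 kcal/mol in enthalpy above the minimum at the reactant end of the path at ωB97M-V/def2-TZVP//B3LYP-D3(BJ)/def2-SVP in the gas phase.

Moving to free energy, the step has a barrier of 27.6 kcal/mol in free energy (low modes after Grimme, 1 M) above the minimum at the reactant end of the path at ωB97M-V/def2-TZVP//B3LYP-D3(BJ)/def2-SVP in the gas phase.

Next, the geometries stay fixed and the level changes: the barrier in electronic energy above the minimum at the reactant end of the path in the gas phase, always with the saddle point and the minima on both sides as optimised at B3LYP-D3(BJ)/def2-SVP, comes to 35.1 kcal/mol at B3LYP-D3(BJ)/def2-SVP, 32.7 kcal/mol at M06-2X/6-311+G(d,p), 30.7 kcal/mol at PBE0-D3(BJ)/def2-TZVP, 31.4 kcal/mol at ωB97X-D/def2-TZVP and 28.3 kcal/mol at ωB97M-V/def2-TZVP.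

Solvent comes last. Going from the gas phase to a conductor-like polarizable continuum model of acetonitrile at B3LYP-D3(BJ)/def2-SVP, in electronic energy, raises the barrier, counted from the minimum at the reactant end of the path, by 1.8 kcal/mol.

Where does the step lead? The path has a reaction energy in electronic energy between the minima at the two ends of the path at B3LYP-D3(BJ)/def2-SVP in the gas phase that comes to 27.8 kcal/mol. It also has a reaction energy in electronic energy between the minima at the two ends of the path at ωB97M-V/def2-TZVP//B3LYP-D3(BJ)/def2-SVP in the gas phase that comes to 21.4 kcal/mol. The blind forecast of 21.0 kcal/mol for the reaction energy in electronic energy between the minima at the two ends of the path at ωB97M-V/def2-TZVP//B3LYP-D3(BJ)/def2-SVP in the gas phase was 0.4 kcal/mol too low, which counts as a hit.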